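`C=[C:7]=[C:9](N)/[N:8]=[CH:2]\C`

Look first at what sits on the reacting atoms. C9 carries an amino group; it is joined to N8 by a single bond and to C7 by a double bond. C7 carries a methylene end, and C2 carries a methyl group and one hydrogen. N8 is joined to C2 by a double bond. The reaction as drawn is `C=[C:7]=[C:9](N)/[N:8]=[CH:2]\C>>C=[C:7]1[N:8]2[C@@:9]1(N)[C@H:2]2C`. Two bonds form: C9-C2 and N8-C7. Each closes a three-membered ring, and the two rings share the edge between N8 and C9. On the right-hand side, N8 is bonded to C7, C9 and C2. C9-C7 and C2-N8 each drop to a single bond.

What would one expect from the drawing alone? The forecaster reasoned that two fused rings of three atoms would put the product high above the reactant, so the transition state should come late. The forecaster pictured the lone pair of N8 as the attacker and mistook C7, which the amino group makes the nucleophilic end of the C9-C7 double bond, for the electrophilic site; on that premise, N8-C7 should start while C2 and C9 stay apart. C9 should then act as a carbanion-like centre and swing onto C2, which would by then be an iminium-like electrophile. The forecaster argued that the second bond could begin only once the first was well advanced; that would mean two stages through a single transition state, with N8-C7 changing first. The barrier should pay for twisting the allene, for pyramidalizing N8 and for building both rings.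

Now you can walk the path in the calculation. Some ground rules for it: energies are given in electronic energy at B3LYP-D3(BJ)/def2-SVP in the gas phase, unless something else is named, and a barrier is counted from the minimum at the reactant end of the path. And bond orders are Wiberg bond orders in the IAO basis.

Keep your eyes on C9-C2 and N8-C7. 25% into the stretch of the path in which the bonds change, the electronic energy at B3LYP-D3(BJ)/def2-SVP in the gas phase stands at 65.0 kcal/mol above the minimum at the reactant end of the path; C9-C2 is 1.72 Å long (bond order 0.53), N8-C7 is 2.28 Å long (0.32).

Where does the transition state lie? The transition state comes at 31% of the stretch of the path in which the bonds change. The blind forecast that the transition state would be late does not hold: judged by how far the bond changes have come, the transition state is central.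

How high does it stand? The calculation gives a barrier in electronic energy above the minimum at the reactant end of the path at B3LYP-D3(BJ)/def2-SVP in the gas phase that comes to 66.0 kcal/mol. Beside it stands a barrier in electronic energy above the minimum at the reactant end of the path at ωB97M-V/def2-TZVP//B3LYP-D3(BJ)/def2-SVP in the gas phase that comes to 63.5 kcal/mol. On the height, the blind forecast of 55.0 kcal/mol for the barrier in electronic energy above the minimum at the reactant end of the path at B3LYP-D3(BJ)/def2-SVP in the gas phase lies 11.0 kcal/mol under the calculated value.

Do C9-C2 and N8-C7 change together or one after the other? C9-C2 is half changed at 24% of the stretch of the path in which the bonds change, and N8-C7 is half changed at 40% of that stretch. As to the sequence, the blind forecast that N8-C7 would change before C9-C2 along the path does not hold: along the path C9-C2 changes before N8-C7. The forecast that the path would run in two stages holds: the path runs in two stages through a single transition state, with no minimum between them.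

Now look at C9-C2 and N8-C7 once more. 100% into the stretch of the path in which the bonds change, the electronic energy at B3LYP-D3(BJ)/def2-SVP in the gas phase stands at 22.5 kcal/mol above the minimum at the reactant end of the path; C9-C2 is 1.49 Å long (bond order 0.97), N8-C7 is 1.43 Å long (1.01). The point at 100% of that stretch is not the path's end: its energy stands 4.7 kcal/mol above the minimum at the product end of the path. The whole step comes with a reaction energy in electronic energy between the minima at the two ends of the path at B3LYP-D3(BJ)/def2-SVP in the gas phase that comes to 17.8 kcal/mol.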